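`C[C:6](O)=[O:2].C#[C:5][CH:4](C)[NH2:7]`

At the saddle point of this step the reacting atoms form a ring of six atoms: C4, C5, C6, O2, H7 and N7. To see what happens in that ring, I go back to the drawn partners, the acid `C[C:6](=[O:2])O` and the amine `C#[C:5][CH:4](C)[NH2:7]`. In the amine, C4 carries the nitrogen N7, a methyl group and the alkyne, attached through C5. In the acid, C6 carries the carbonyl oxygen O2. The alkyne carbon C5 leaves C4 and bonds to C6, so C4-C5 breaks and C5-C6 forms. H7 moves from the nitrogen to the carbonyl oxygen, so N7-H7 breaks and H7-O2 forms. C4-N7 rises to a double bond and C6-O2 drops to a single bond. What comes out is the imine `[H]/N=C\C` and `C#[C:5][C:6](C)(O)[OH:2]`, whose carbon C6 carries two hydroxyl groups, a methyl group and the alkyne.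

The geometries come from B3LYP-D3(BJ)/def2-SVP: the saddle point and the minima on both sides were optimised there. Every other level here is a single point on those geometries. How high is the barrier at the level of the optimisation? What separates the two sides of the reaction? And what does each of the other levels give for these two quantities?

For the numbers, energies are given in electronic energy at B3LYP-D3(BJ)/def2-SVP in the gas phase, unless something else is named, and a barrier is counted from the separated molecules. The calculation gives a barrier in electronic energy above the separated molecules at B3LYP-D3(BJ)/def2-SVP in the gas phase that comes to 52.4 kcal/mol. Between the two sides it finds a reaction energy of 28.6 kcal/mol in electronic energy between the separate, relaxed molecules of the two sides at B3LYP-D3(BJ)/def2-SVP in the gas phase.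

I take the other levels by name. Next comes B3LYP/def2-SVP, which has the same basis set in its name. This single point yields a barrier in electronic energy above the separated molecules at B3LYP/def2-SVP//B3LYP-D3(BJ)/def2-SVP in the gas phase that comes to 58.8 kcal/mol, alongside a reaction energy of 28.7 kcal/mol in electronic energy between the separate, relaxed molecules of the two sides at B3LYP/def2-SVP//B3LYP-D3(BJ)/def2-SVP in the gas phase. In electronic energy in the gas phase, the change from B3LYP-D3(BJ)/def2-SVP to B3LYP/def2-SVP//B3LYP-D3(BJ)/def2-SVP raises the barrier, counted from the separated molecules, by 6.4 kcal/mol.

Two levels remain, and they carry a different basis set in their names. The first of them yields a barrier in electronic energy above the separated molecules at M06-2X/def2-TZVP//B3LYP-D3(BJ)/def2-SVP in the gas phase that comes to 59.6 kcal/mol, alongside a reaction energy of 26.1 kcal/mol in electronic energy between the separate, relaxed molecules of the two sides at M06-2X/def2-TZVP//B3LYP-D3(BJ)/def2-SVP in the gas phase. In electronic energy in the gas phase, the change from B3LYP-D3(BJ)/def2-SVP to M06-2X/def2-TZVP//B3LYP-D3(BJ)/def2-SVP raises the barrier, counted from the separated molecules, by 7.2 kcal/mol. The second yields a barrier in electronic energy above the separated molecules at ωB97M-V/def2-TZVP//B3LYP-D3(BJ)/def2-SVP in the gas phase that comes to 60.6 kcal/mol, alongside a reaction energy of 26.7 kcal/mol in electronic energy between the separate, relaxed molecules of the two sides at ωB97M-V/def2-TZVP//B3LYP-D3(BJ)/def2-SVP in the gas phase. In electronic energy in the gas phase, the change from B3LYP-D3(BJ)/def2-SVP to ωB97M-V/def2-TZVP//B3LYP-D3(BJ)/def2-SVP raises the barrier, counted from the separated molecules, by 8.1 kcal/mol.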